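I start with what is drawn. The reactant is `[H]/[N:2]=[CH:1]/[O:3][CH2:7][C:6]#[N:5]`. N2 carries one hydrogen and is doubly bonded to C1. C1 carries a hydrogen and the oxygen O3. O3 is joined to the methylene carbon C7. C7 bears the cyano group, C6 triply bonded to N5. The product is `[N:5]1=[C:6]([NH:2][CH:1]=[O:3])[CH2:7]1`. There I see a ring of three atoms, N5, C6 and C7, with a formamido group hanging on C6 through N2.

I list the changes. N2-C6 forms. C7-N5 forms. O3-C7 breaks. That is two new bonds and one lost bond. At the saddle point the reacting atoms form a ring of six atoms.

What would one think from the structures alone? The forecaster reasoned that the lone pair on N2 was the best nucleophile at hand and the cyano carbon the best electrophile. It reasoned that the chain between them would let N2 reach C6, so N2-C6 should change before O3-C7. The forecaster pictured electron density pushed onto N5 as that bond grew. That nitrogen would then swing onto C7 while the oxygen departs, so the forecaster expected a path through one transition state in two stages. The forecaster judged the step to be strongly uphill, since a strong carbon-oxygen bond and part of a triple bond would be given up for a small ring. On that reasoning the transition state was expected to be late. With no catalyst and no charge to help, the forecaster expected a barrier above typical pericyclic values.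

Now I walk the path. I need two conventions in place. For the energies, what follows is electronic energy at B3LYP-D3(BJ)/def2-SVP in the gas phase wherever nothing else is named, with each barrier counted from the minimum at the reactant end of the path. For the bonds, by bond order is meant the Wiberg bond order in the IAO basis.

I look at a point on the reactant side of the summit and ask where the three bonds stand there. In the calculation, at 23% of the stretch of the path in which the bonds change the electronic energy at B3LYP-D3(BJ)/def2-SVP in the gas phase is 31.2 kcal/mol above the minimum at the reactant end of the path, with N2-C6 at 1.76 Å (bond order 0.42), C7-N5 at 2.54 Å (0.05), O3-C7 at 1.51 Å (0.87).

Next I want the summit itself. Where does it lie? The transition state comes at 56% of the stretch of the path in which the bonds change. On its position: the blind forecast that the transition state would be late does not hold: judged by how far the bond changes have come, the transition state is central.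

How high is it? The path tops out with a barrier in electronic energy above the minimum at the reactant end of the path at B3LYP-D3(BJ)/def2-SVP in the gas phase that comes to 52.1 kcal/mol. A single-point energy on the same geometry gives a barrier in electronic energy above the minimum at the reactant end of the path at ωB97M-V/def2-TZVP//B3LYP-D3(BJ)/def2-SVP in the gas phase that comes to 59.9 kcal/mol. As for the height, the blind forecast of 55.0 kcal/mol for the barrier in electronic energy above the minimum at the reactant end of the path at B3LYP-D3(BJ)/def2-SVP in the gas phase lies 2.9 kcal/mol over the calculated value.

Then the sequence of the two new bonds. Along the path C7-N5 lags behind N2-C6. I check each bond's midpoint. N2-C6 reaches half of its change at 35% of the stretch of the path in which the bonds change. C7-N5 reaches half of its change at 62% of that stretch. O3-C7 reaches half of its change at 53% of that stretch.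

Turning to the new nitrogen-carbon bond against the breaking one: the blind forecast that N2-C6 would change before O3-C7 along the path has the numbers leaning its way: they put N2-C6 ahead, though not by enough on every measure for a firm call. The forecast that the path would run in two stages does not hold: along the path the bonds change in one stage.

I finish at the product end. What is left to look at is the small ring and the distance from the oxygen to C7. Computed there, at 98% of the stretch of the path in which the bonds change the electronic energy at B3LYP-D3(BJ)/def2-SVP in the gas phase is 29.5 kcal/mol above the minimum at the reactant end of the path, with N2-C6 at 1.37 Å (bond order 1.06), C7-N5 at 1.84 Å (0.84), O3-C7 at 2.50 Å (0.02).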